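Let us put the drawing on the board and read it slowly: `COC[C:7](=[C:10]=[O:8])[C:2](C)=[O:9].C[C:5]#[CH:3]>>COC[c:7]1[c:10](=[O:8])[cH:3][c:5](C)[o:9][c:2]1C`. On the left, C7 carries the methoxymethyl group. C7 is joined to the ketene carbon C10, which holds O8, and to C2, which holds a methyl group and the ketone oxygen O9. In the alkyne, C5 carries a methyl group and C3 carries a hydrogen. Two bonds form, O9-C5 and C10-C3. The drawn product holds a six-membered ring. In that ring O9 sits between C2 and C5, and O8 stays on C10 outside the ring.

The step drawn here, read from left to right, is a [4+2] cycloaddition of an alpha-oxoketene with an alkyne to a 4H-pyran-4-one.

Let us hear a forecaster who saw the structures and no calculation. The forecaster reasoned that C10 would be the most electrophilic site of the ketene. It reasoned that the methyl group on C5 would leave positive character on C5 while C3 supplied electron density to the ketene. The forecaster expected C10-C3 to form ahead of O9-C5. The forecaster pictured O9 then swinging onto a cationic C5, and it expected the path to read as two stages. The forecaster reasoned that a reactive ketene and a poor alkyne partner should fix the height of the barrier. The forecaster expected a central transition state.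

Now we turn to the calculation. Here the level is B3LYP-D3(BJ)/def2-SVP in the gas phase and the energies are given in electronic energy, unless something else is named; a barrier is counted from the complex of the two partners. Throughout, bond orders are Wiberg bond orders in the IAO basis.

We put one finger on O9 and C5 and another on C10 and C3: 1% into the stretch of the path in which the bonds change, the electronic energy at B3LYP-D3(BJ)/def2-SVP in the gas phase stands at 12.7 kcal/mol above the complex of the two partners; O9-C5 is 2.55 Å long (bond order 0.02), C10-C3 is 2.44 Å long (0.09).

Where does the transition state lie? The transition state comes at 31% of the stretch of the path in which the bonds change.

How high is that saddle point? We get a barrier of 24.1 kcal/mol in electronic energy above the complex of the two partners at ωB97M-V/def2-TZVP//B3LYP-D3(BJ)/def2-SVP in the gas phase. Beside it stands a barrier of 18.9 kcal/mol in electronic energy above the complex of the two partners at B3LYP-D3(BJ)/def2-SVP in the gas phase. The blind forecast of 23.0 kcal/mol for the barrier in electronic energy above the complex of the two partners at B3LYP-D3(BJ)/def2-SVP in the gas phase lies 4.1 kcal/mol over the calculated value.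

Which of the two new bonds has gone further at the saddle point? At the transition state, O9-C5 is less advanced than C10-C3. The blind forecast that the transition state would be central does not hold: judged by how far the bond changes have come at the transition state, 23% on average (under 40% early, over 60% late), the transition state is early; the per cent of the stretch says where it lies on the way, which is another measure.

Do O9-C5 and C10-C3 change together or one after the other? C10-C3 reaches half of its change at 40% of the stretch of the path in which the bonds change, while O9-C5 reaches half of its change at 63% of that stretch. The blind forecast that C10-C3 would change before O9-C5 along the path holds: along the path C10-C3 changes before O9-C5. For the shape of the whole path, the forecast that the path would run in two stages does not hold: the path has a single stage.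

We go back to the same two pairs of atoms, O9 with C5 and C10 with C3, at the far edge of the stretch: 100% into the stretch of the path in which the bonds change, the electronic energy at B3LYP-D3(BJ)/def2-SVP in the gas phase stands at 43.1 kcal/mol below the complex of the two partners; O9-C5 is 1.45 Å long (bond order 0.99), C10-C3 is 1.49 Å long (1.04).

At 100% of that stretch the path is not yet at its end: the energy there lies 16.3 kcal/mol above the minimum at the product end of the path. We close on a reaction energy in electronic energy between the minima at the two ends of the path at B3LYP-D3(BJ)/def2-SVP in the gas phase that comes to -59.4 kcal/mol.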